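Let us put the step on the board and read it slowly: `CCO[c:2]1nc[cH:7][n:1][n:5]1.c1coc([C:4]#[CH:3])c1>>CCO[c:2]1nc[cH:7][cH:3][c:4]1-c1ccco1.[N:1]#[N:5]`. In the six-membered ring on the left, three atoms are nitrogen. C2 carries the ethoxy group and is bonded to N5. C7 carries a hydrogen and is bonded to N1, and N1 and N5 are bonded to each other. In the other molecule, C4 carries the furan ring and C3 is the terminal carbon with its hydrogen. Two bonds form, C2-C4 and C7-C3. Two break, C2-N5 and N1-C7. On the right, N1 and N5 have left as dinitrogen, and the new ring carries the ethoxy group on C2 and the furan ring on C4.

Two questions are open for us. Does the path stop anywhere between the starting molecules and the new ring? And how high is the barrier, once we say which number we mean by that word?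

The step drawn here, read from left to right, is a Diels-Alder reaction of a triazine or pyridazine with an alkyne in which dinitrogen leaves in the same kinetic step. From the saddle point the path followed at this level leads down to the aromatic ring and dinitrogen and passes the bicyclic adduct's geometry without stopping at a minimum.

One saddle point can carry several correct numbers, so we begin by fixing our terms: energies are given in electronic energy at ωB97M-V/def2-TZVP//B3LYP-D3(BJ)/def2-SVP in the gas phase and a barrier is counted from the separated molecules, unless something else is named. For this step, the calculation finds a barrier that comes to 26.7 kcal/mol in electronic energy above the separated molecules at ωB97M-V/def2-TZVP//B3LYP-D3(BJ)/def2-SVP in the gas phase.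

Now we vary the level: on the geometries optimised at B3LYP-D3(BJ)/def2-SVP, the saddle point's and those of the minima on both sides, the barrier in electronic energy above the separated molecules in the gas phase comes to 18.9 kcal/mol at B3LYP-D3(BJ)/def2-SVP, 28.2 kcal/mol at B3LYP/6-31G(d), 17.6 kcal/mol at B3LYP-D3(BJ)/6-31G(d), 26.4 kcal/mol at M06-2X/def2-TZVP and 26.7 kcal/mol at ωB97M-V/def2-TZVP. Next we take the shifts one at a time, each counted from the level that produced the geometries. To begin with, in electronic energy in the gas phase, the change from B3LYP-D3(BJ)/def2-SVP to B3LYP/6-31G(d)//B3LYP-D3(BJ)/def2-SVP raises the barrier, counted from the separated molecules, by 9.3 kcal/mol. The second comparison keeps the same functional label on the board: in electronic energy in the gas phase, the change from B3LYP-D3(BJ)/def2-SVP to B3LYP-D3(BJ)/6-31G(d)//B3LYP-D3(BJ)/def2-SVP lowers the barrier, counted from the separated molecules, by 1.3 kcal/mol. For the third, in electronic energy in the gas phase, the change from B3LYP-D3(BJ)/def2-SVP to M06-2X/def2-TZVP//B3LYP-D3(BJ)/def2-SVP raises the barrier, counted from the separated molecules, by 7.5 kcal/mol.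

Last comes the surrounding medium, and we have three continuum settings to look at. The barrier, counted from the separated molecules, moves by 0.8 kcal/mol on the way from the gas phase into a conductor-like polarizable continuum model of acetonitrile, at B3LYP-D3(BJ)/def2-SVP, in electronic energy: the two values count as about the same. The barrier, counted from the separated molecules, moves by 0.6 kcal/mol on the way from the gas phase into a conductor-like polarizable continuum model of toluene, at B3LYP-D3(BJ)/def2-SVP, in electronic energy: the two values count as about the same. For the last of the three, the barrier, counted from the separated molecules, rises by 1.4 kcal/mol on the way from the gas phase into the SMD (solvation model based on density) continuum model of toluene, at B3LYP-D3(BJ)/def2-SVP, in electronic energy.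

Where does the step lead? The path has a reaction energy of -97.7 kcal/mol in electronic energy between the minima at the two ends of the path at B3LYP-D3(BJ)/def2-SVP in the gas phase. The step shows a reaction energy of -100.1 kcal/mol in electronic energy between the minima at the two ends of the path at ωB97M-V/def2-TZVP//B3LYP-D3(BJ)/def2-SVP in the gas phase.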